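`COCC[C@:1]1([Cl:5])[N:4]=[N:7]1`

Two bonds have to break in this step, C1-N4 and C1-N7, and no bond is drawn as forming between atoms that were apart. Between N4 and N7 the drawn double bond becomes a triple bond. The reaction as drawn is `COCC[C@:1]1([Cl:5])[N:4]=[N:7]1>>COCC[C:1][Cl:5].[N:4]#[N:7]`. The step drawn here, read from left to right, is a loss of dinitrogen from a diazirine to a carbene. The starting molecule, `COCC[C:1]1([Cl:5])[N:4]=[N:7]1`, holds a three-membered ring of one carbon and two nitrogen atoms. C1 is the ring carbon. It carries Cl5 and a two-carbon chain that ends in a methoxy group. Read from the left, the chain runs from a methyl group through oxygen and two methylene groups to C1. N4 and N7 are joined to each other and each to C1. On the right of the arrow stand two separate species. One is `COCC[C:1][Cl:5]`, in which C1 keeps Cl5 and the chain and has lost both ring bonds. The other is `[N:4]#[N:7]`, which holds N4 and N7. Both broken bonds start from the same carbon, and the chain and Cl5 stay on that carbon throughout.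

Energies and bond orders enter from here on. What follows is electronic energy at B3LYP-D3(BJ)/def2-SVP in the gas phase wherever nothing else is named, with each barrier counted from the minimum at the reactant end of the path. Bond orders are Wiberg bond orders in the IAO basis. Where on the path does the transition state lie? The transition state lies at 37% of the stretch of the path in which the bonds change. At that point the atoms to watch are C1, N4 and N7, and the bonds to read are C1-N4 and C1-N7. 37% into the stretch of the path in which the bonds change, the electronic energy at B3LYP-D3(BJ)/def2-SVP in the gas phase stands at 33.7 kcal/mol above the minimum at the reactant end of the path; C1-N4 is 1.76 Å long (bond order 0.64), C1-N7 is 2.08 Å long (0.51). How high is the barrier that this saddle point stands for? The calculation finds a 33.7 kcal/mol barrier in electronic energy above the minimum at the reactant end of the path at B3LYP-D3(BJ)/def2-SVP in the gas phase. Beside it stands a 34.7 kcal/mol barrier in electronic energy above the minimum at the reactant end of the path at ωB97M-V/def2-TZVP//B3LYP-D3(BJ)/def2-SVP in the gas phase. How far have the bond changes come at this point? Judged by how far the bond changes have come at the transition state, 41% on average (under 40% early, over 60% late), the transition state is central; the per cent of the stretch says where it lies on the way, which is another measure. Along the path the bonds change in one stage.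

The next place to read C1-N4 and C1-N7 lies beyond the saddle point. 73% into the stretch of the path in which the bonds change, the electronic energy at B3LYP-D3(BJ)/def2-SVP in the gas phase stands at 23.7 kcal/mol above the minimum at the reactant end of the path; C1-N4 is 2.19 Å long (bond order 0.19), C1-N7 is 2.50 Å long (0.14). Here, the point at 73% of that stretch is not the path's end: its energy stands 11.3 kcal/mol above the minimum at the product end of the path. This step has a reaction energy in electronic energy between the minima at the two ends of the path at B3LYP-D3(BJ)/def2-SVP in the gas phase that comes to 12.4 kcal/mol.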